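`COC[C@H:6](C)[C:8](=O)[N:4]=[N+:7]=[N-:9]>>COC[C@H:6](C)[N:4]=[C:8]=O.[N:7]#[N:9]`

`CC(C)C[C@@H:6](C)[C:8](=O)[N:4]=[N+:7]=[N-:9]>>CC(C)C[C@@H:6](C)[N:4]=[C:8]=O.[N:7]#[N:9]`

Taken from left to right as drawn, each of the two reactions is a Curtius rearrangement.

The group on C6 is the single change between the two structures: a methoxymethyl group in the methoxymethyl member, an isobutyl group in the isobutyl member. On the left-hand side of each reaction stands one molecule, an acyl azide, in which C6 is bonded to the carbonyl carbon C8, and C8 to N4, the inner end of the chain of nitrogen atoms N4, N7 and N9. On the right-hand side stand two molecules: an isocyanate, in which N4 lies between C6 and C8, and dinitrogen, made up of N7 and N9. The bond changes are the same in both members. C6-N4 is a new bond on the right-hand side, while C6-C8 and N4-N7 are gone. C8-N4, single on the left-hand side, rises to a double bond. N7-N9, drawn double on the left-hand side, is triple on the right-hand side. The changed group is attached through a methylene carbon directly to C6 on both sides, and C6 is one of the atoms whose bonds change: its partner is C8 on the left-hand side and N4 on the right-hand side.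

The structures of reactants and products were optimised once, at B3LYP-D3(BJ)/def2-SVP, and both levels use them; either member's reaction energy is a difference between the separate, relaxed molecules of the two sides: right-hand side less left-hand side; the four reaction energies are electronic energies, computed for the gas phase; two reaction energies within 1.0 kcal/mol of each other are too close to call; otherwise the more negative one is named as the lower.

For the reaction energy at M06-2X/def2-TZVP the calculation returns -54.5 kcal/mol for the methoxymethyl member and -53.9 kcal/mol for the isobutyl member, 0.6 kcal/mol from each other: no lower member is named.

At ωB97M-V/def2-TZVP, -55.1 kcal/mol is computed as the reaction energy of the methoxymethyl member, -54.0 kcal/mol as that of the isobutyl member; the two differ by 1.1 kcal/mol, with the methoxymethyl member the lower.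

The difference, the isobutyl member's reaction energy less the methoxymethyl member's, is what a formal exchange would cost or give: the isobutyl member's reaction forwards together with the methoxymethyl member's backwards.

From M06-2X/def2-TZVP to ωB97M-V/def2-TZVP, -0.6 kcal/mol is the shift of the methoxymethyl member's reaction energy and -0.1 kcal/mol that of the isobutyl member's; with its sign, the difference is +0.6 kcal/mol before and +1.1 kcal/mol after the change, 0.5 kcal/mol apart.

For 297 counted pairs from 203 reactions of the class, a reaction energy shifts by 0.2 kcal/mol in the median, a difference by 0.1 kcal/mol (sizes only); eight in ten differences change by 0.3 kcal/mol at most; for the 143 pairs that can be ranked at M06-2X/def2-TZVP, the ranking at ωB97M-V/def2-TZVP is the same in 138, reversed in none and too close to call in 5; the pairs counted for the class include this pair.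

On a further pair from this class, take the difference at ωB97M-V/def2-TZVP to be its value at M06-2X/def2-TZVP: within 0.3 kcal/mol of that value eight times out of ten; the ranking is kept in 138 of 143 ranked pairs; for a single reaction energy the median shift is 0.2 kcal/mol: at least twice a difference's 0.1 kcal/mol; what is measured is the change of level, not the error of either level.

For this pair the rule is off by 0.5 kcal/mol, a miss outside the 0.3 kcal/mol that covers eight pairs in ten; and a ranking is possible at ωB97M-V/def2-TZVP (the methoxymethyl member lower) but not at M06-2X/def2-TZVP.

How often such an estimate holds was counted on some computed cases of the class; for further cases it may hold less often.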